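`CC(C)C[C:9]1=[CH:5][CH2:4]C[CH2:8]1`

Which bonds have to be made and broken here: H4-H8, H4-C4, C8-H8? You can read them off the step as drawn: `CC(C)C[C:9]1=[CH:5][CH2:4]C[CH2:8]1>>CC(C)C[C:9]1=[CH:8]C[CH:4]=[CH:5]1.[H][H]`.

As drawn, from left to right, this step is a loss of dihydrogen from a five-membered ring (a 1,4-elimination across the ring).

What do you have on the left? One molecule, a cyclopentene ring with its double bond between C9 and C5 and an isobutyl group on C9. And on the right? Two molecules: a cyclopentadiene with the isobutyl group on C9, and dihydrogen. Now take the hydrogen atoms one at a time. H4-C4 breaks at one end of the ring, C8-H8 breaks at the other, and H4-H8 is the new bond, the one bond of dihydrogen. What happens to the ring's double bonds in the drawing? C4-C5 rises to a double bond, C9-C8 rises to a double bond, and C5-C9 drops to a single bond. What sits at the reacting carbons? C4 and C8 are both ring methylene carbons on the left, and both are ring methine carbons on the right. Are there any formal charges for you to track? Every atom on both sides is neutral as drawn.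

The two reaction energies told here are taken between the separate, relaxed molecules of the two sides, as the product side's energy less the reactant side's; the class is one in which one molecule becomes two; the level is B3LYP-D3(BJ)/def2-SVP in the gas phase, for geometries and harmonic frequencies too.

This step's reaction energy is 32.8 kcal/mol in electronic energy and 23.9 kcal/mol with zero-point energy: a correction of -8.9 kcal/mol.

Every vibration keeps some energy even at absolute zero, its zero-point energy; where one molecule splits, some of its vibrations turn into translation and rotation of the two parts, which takes from the product side's zero-point energy.

Across all classes, over 8,144 computed steps in which one molecule becomes two (none larger than 24 non-hydrogen atoms), the middle one of the corrections is -3.8 kcal/mol; four in five stay between -5.0 kcal/mol and -2.4 kcal/mol; for any such step of a class not counted here: take 3.8 kcal/mol off its electronic reaction energy; margin 1.4 kcal/mol.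

In this class by itself 210 steps are counted: a median correction of -7.7 kcal/mol, with four in five from -8.9 kcal/mol to -7.6 kcal/mol; this step lies at the lower end of that range.

Knowing the class sharpens the estimate: take 7.7 kcal/mol off the electronic reaction energy of a further step to reach the one with zero-point energy, margin 1.2 kcal/mol (how far that range reaches from its median); neither margin says how accurate a reaction energy is at this level: each measures the spread of the correction.

For this step the count of molecules alone leads to 29.0 kcal/mol, the calculation to 23.9 kcal/mol: a gap of 5.1 kcal/mol, outside the count's margin of 1.4 kcal/mol.

The class's rule yields 32.8 kcal/mol less 7.7 kcal/mol, that is 25.1 kcal/mol, and leaves 1.2 kcal/mol to the computed 23.9 kcal/mol: inside the class's margin of 1.2 kcal/mol; the nearer estimate is the class's.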